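`c1c2cc(-c3ccccn3)n[c:2](c2ccc1)[NH:4][C:1]([CH2:5]C)=[O:6]`, case A, starts at a terminal methyl group and runs through the methylene C5 to the carbonyl carbon C1, which bears O6 and is bonded to N4. That nitrogen carries H4 and joins C2 of an isoquinoline ring system, whose ring nitrogen stands beside C2 and whose next carbon holds a pyridine ring. Behind both geometries and energies stands OrbMol v2 (a neural network potential). The side of O6 of case A is held by H4 at the start and by C2 at the end.

`c1cc(F)ccc1[C:8](=[O:12])[NH:10][c:9]1c(c(C(C2CCN(CC2)C)=O)ccc1)[OH:11]`, case B, starts at the methyl group on the nitrogen of a piperidine ring, crosses that ring to a ketone carbonyl, and enters a benzene ring. On that ring the hydroxyl oxygen O11 sits on the carbon between the ketone-bearing carbon and C9, and C9 carries N10, which holds H10 and is bonded to the carbonyl carbon C8. C8 bears O12 and a second benzene ring with fluorine opposite its point of attachment. The side of O12 of case B is held by C9 at the start and by H10 at the end.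

`C(O)C(CO)OCn1c[c:15]([NH:16][C:13]([CH2:18]Cl)=[O:17])c([nH]c1=O)=O`, case C, starts at a side chain with hydroxyl groups at its ends, whose central carbon reaches through an ether oxygen and a methylene group to a ring nitrogen of a uracil ring. The ring carbon C15 carries N16, which holds H16 and is bonded to the carbonyl carbon C13. C13 bears O17 and the methylene C18, which holds chlorine. At the start C15 of case C stands on the side of O17, and at the end H16 does. In each the step is a turn around the carbon-nitrogen bond in an N-aryl amide.

How do the barriers rank across these cases?

Gas-phase electronic energy is meant, counted from the starting form. The first rotation presents a barrier of 11.4 kcal/mol for case A. Each barrier comes from one starting conformer only. C1-N4 of case A is 1.39 Å at the start, 1.45 Å in the transition state and 1.38 Å at the end. A turn about C5-C1 of case A comes with the motion, and the group joined through N4-C2 of case A turns as well. The end minus the start of case A is 0.1 kcal/mol, too little to call one the lower. OrbMol v2 was built to copy ωB97M-V in def2-TZVPD.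

The next rotation costs a 16.5 kcal/mol barrier for case B. At the start C8-N10 of case B is 1.37 Å, at the transition state 1.46 Å, at the end 1.38 Å. At the transition state H10···O11 of case B comes to 3.7 Å; it is 2.1 Å at the start and 3.3 Å at the end. A turn about C9-N10 of case B comes with the motion. The second minimum of case B sits 5.6 kcal/mol above the first.

The last rotation requires a climb of 21.5 kcal/mol to the saddle point for case C. At the start C13-N16 of case C is 1.35 Å, at the transition state 1.44 Å, at the end 1.38 Å. C13-C18 of case C turns as well on the way, and N16-C15 of case C turns as well on the way. The second minimum of case C sits 8.9 kcal/mol above the first.

The barriers rise in the order case A, case B, case C. The groups on the carbonyl carbon vary, from an ethyl group through a fluorinated benzene ring to a chloromethyl group. These are different molecules, so a gap in barrier need not come from the axis alone. The nitrogen side differs as well, with an isoquinoline, a hydroxylated benzene ring and a uracil ring. A single saddle point was located in each molecule, and more may exist.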